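`C1CC1[N+:4](=[CH2:5])[O-:3].FC(F)(F)C[C:9]#[CH:8]>>FC(F)(F)C[C:9]1=[CH:8][O:3][N:4](C2CC2)[CH2:5]1`

`CC[N+:4](=[CH2:5])[O-:3].FC(F)(F)C[C:9]#[CH:8]>>CC[N:4]1[CH2:5][C:9](CC(F)(F)F)=[CH:8][O:3]1`

As drawn, from left to right, either reaction is a 1,3-dipolar cycloaddition of a nitrone to an alkyne.

The single change between the two drawings is the group on N4: a three-carbon ring in the cyclopropyl member and an open two-carbon chain in the ethyl member. Everything else is the same in both. Each nitrone carries a methylene end at C5, joined to N4 by a double bond, and an oxygen, O3, on N4; N4 bears the formal positive charge and O3 the formal negative one. The partner in both reactions is a terminal alkyne: C8 holds the hydrogen, and C9 holds a trifluoroethyl group. Two bonds form, C5-C9 and O3-C8. C5-N4 drops to a single bond, and C9-C8, a triple bond in the alkyne, is a double bond in the product. The varied group stands directly on N4, which takes on no new bond itself; N4 is the neighbour of both C5 and O3, the nitrone atoms that gain one. Each product is a ring of five atoms, O3, N4, C5, C9 and C8, with the trifluoroethyl group on C9 and the cyclopropyl or ethyl group on N4.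

A barrier means, for both members, the height above the separated molecules; a gap is called only where it is larger than 1.0 kcal/mol; one set of geometries, from B3LYP-D3(BJ)/def2-SVP, serves both levels; electronic energy and the gas phase apply to every barrier here.

For the cyclopropyl member the barrier at B3LYP-D3(BJ)/def2-SVP is 8.0 kcal/mol, for the ethyl member it is 6.7 kcal/mol; the ethyl member's is the lower by 1.3 kcal/mol.

At B3LYP-D3(BJ)/def2-TZVP one finds a barrier of 13.6 kcal/mol for the cyclopropyl member and of 12.8 kcal/mol for the ethyl member, a gap of 0.8 kcal/mol: too close to call.

From B3LYP-D3(BJ)/def2-SVP to B3LYP-D3(BJ)/def2-TZVP the cyclopropyl member's barrier moves by +5.6 kcal/mol and the ethyl member's by +6.1 kcal/mol; taken as the ethyl member's barrier less the cyclopropyl member's, the gap is -1.3 kcal/mol at B3LYP-D3(BJ)/def2-SVP and -0.8 kcal/mol at B3LYP-D3(BJ)/def2-TZVP, a move of 0.5 kcal/mol.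

Across 438 counted pairs of 420 reactions in this class, the median size of a barrier's move is 4.9 kcal/mol, that of a gap's move 0.4 kcal/mol; 0.8 kcal/mol or less is the move of eight gaps in ten; taken over the 285 pairs whose gap is called at B3LYP-D3(BJ)/def2-SVP: the same order at B3LYP-D3(BJ)/def2-TZVP in 253, the other order in none, too close to call in 32; this pair is one of those counted.

Where a further pair of the class comes in, the gap at B3LYP-D3(BJ)/def2-TZVP is usually found within 0.8 kcal/mol of the gap at B3LYP-D3(BJ)/def2-SVP; the barriers themselves move at least twice as far: 4.9 kcal/mol in the median against 0.4 kcal/mol; these numbers are on the change of level alone, not on how true either level is.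

The gap of this pair moves by 0.5 kcal/mol, which lies within the 0.8 kcal/mol that covers eight cases of ten; the pair's order, called at B3LYP-D3(BJ)/def2-SVP, comes too close to call at B3LYP-D3(BJ)/def2-TZVP.

How often such an estimate holds was counted on some computed cases of the class; for further cases it may hold less often.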